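How far along its path does the saddle point of this step lie, and does the step go with the others of its class?

Let us begin at the reactant end of the path, before any bond has started to change, and read the reaction as drawn: `O=[C:2]1[O:6][CH2:3][C@H:8]1c1ccccn1>>O=[C:2]=[CH:8]c1ccccn1.[O:6]=[CH2:3]`.

As drawn, from left to right, this step is a [2+2] cycloreversion of a beta-lactone to a ketene and a carbonyl compound.

Now take the molecules one at a time, since all of this can be read from the drawing alone. The reactant is `O=[C:2]1[O:6][CH2:3][C@H:8]1c1ccccn1`, and it holds a four-membered ring. Walk round that ring with the labels. C2 is the carbonyl carbon, with its carbonyl oxygen outside the ring. C2 is bonded to the ring oxygen O6, O6 to the methylene carbon C3, C3 to C8, and C8 back to C2.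

Next, look at what the ring carries. Beyond the carbonyl oxygen, the one group on the ring is a pyridine ring at C8, joined through the carbon next to the pyridine nitrogen. C8 also carries one hydrogen, and it is the stereocentre of the reactant, drawn with a definite configuration. C3 carries two hydrogens and nothing else. The pyridine ring therefore stands on the carbon bonded to both C2 and C3.

Which bonds change? Two bonds break, on opposite edges of the ring: C8-C3 and O6-C2. No new bond forms between atoms that were unbonded in the reactant. The other two ring bonds remain: C8-C2 rises to a double bond, and C3-O6 rises to a double bond.

Then follow the atoms into the products. C2 and C8 end up in the ketene, `O=[C:2]=[CH:8]c1ccccn1`. There C2 is double-bonded both to its carbonyl oxygen and to C8, and C8 keeps its hydrogen and the pyridine ring. O6 and C3 end up in formaldehyde, `[O:6]=[CH2:3]`, with C3 keeping its two hydrogens. In the ketene, C8 bears three neighbours, so the stereocentre is gone as drawn. No bond of the pyridine ring changes, and the ring leaves on C8 with the ketene.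

At B3LYP-D3(BJ)/def2-SVP in the gas phase: electronic energies, counted from the minimum at the reactant end of the path; a bond's progress is the share made of its change in Wiberg bond order between the path's two ends. The step has a barrier of 50.9 kcal/mol and a reaction energy of +29.0 kcal/mol. At the saddle point C8-C3 measures 2.50 Å (bond order 0.29) and O6-C2 measures 1.59 Å (bond order 0.64). At the saddle point the two breaking bonds have come 56% of their way on the mean; its class, 143 steps computed alike, has a median of 62%, with eight of ten from 55% to 68%: this step lies at the lower edge of that span, within a point of its end. Cut in two at their median reaction energy, +25.4 kcal/mol, these steps part so: the less uphill half has its saddle points at a median of 57%, the other half at 65%: in this class the bonds have come less far at the saddle points of the less uphill steps; this step is of the more uphill half. Three classes, computed alike and ordered by their median reaction energies, each with that median and, behind it, the median of how far the bonds have come at its saddle points: a Diels-Alder reaction with an alkyne as the dienophile, 78 steps: -54.9 kcal/mol, 29%; a [2+2] cycloaddition of a ketene with a carbonyl compound to a beta-lactone, 342 steps: -30.7 kcal/mol, 34%; this step's class, 143 steps: +25.4 kcal/mol, 62%. Eight of ten or more of the steps of this step's class keep within 7 points of its median; allow for as much on a next step of the class; less far the less uphill that next step is. This step's barrier is better taken from ωB97M-V/def2-TZVP, which on the same geometries gives 59.0 kcal/mol.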